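`C[Se@:3](=[O:4])[C:8]1([CH2:7]c2ccccc2)CCC1`

The question is which bonds change in this step and what barrier it has in two kinds of calculation. In the reactant the selenium atom Se3 bears a methyl group, the oxygen O4 and the ring carbon C8, and C8 is also bonded to C7, a methylene carbon that bears a phenyl ring and the hydrogen H7: `C[Se@:3](=[O:4])[C:8]1([CH2:7]c2ccccc2)CCC1>>C[Se:3][OH:4].c1ccc([CH:7]=[C:8]2CCC2)cc1`. As drawn, from left to right, this step is a selenoxide syn elimination. C8 is a member of a four-membered carbon ring and carries no hydrogen. The selenium-oxygen link is drawn double in the reactant and single in the product. H7 leaves C7 for O4: H7-C7 breaks and H7-O4 forms. C8-Se3 breaks as well, and C7-C8 rises to a double bond. One molecule becomes two. In `C[Se:3][OH:4]` selenium now bears the methyl group and a hydroxyl group, made of O4 and the former H7. The other product, `[CH:7](=[C:8]1CCC1)c1ccccc1`, is an alkene in which C7 bears the phenyl ring and one hydrogen, and C8 bears two carbons of the ring. Counted from the reactant at its lowest located minimum: electronic energies, gas phase, geometries from B3LYP-D3(BJ)/def2-SVP throughout. This step's barrier is 16.5 kcal/mol at B3LYP/def2-SVP and 18.3 kcal/mol at B3LYP-D3(BJ)/def2-SVP: it moves by +1.8 kcal/mol. The median move among 151 steps of its class computed alike is +0.8 kcal/mol; eight of ten moves range from +0.1 kcal/mol to +1.9 kcal/mol: this step lies inside that span. The allowance is larger than the size of the class's median move, +0.8 kcal/mol, and carries more weight; the barrier at B3LYP-D3(BJ)/def2-SVP of a next step computed alike is estimated by its barrier at B3LYP/def2-SVP with the class's median added, give or take 1.1 kcal/mol: no fewer than eight of ten counted steps lay within the allowance. Before anything is added, this step's two barriers stand 1.8 kcal/mol apart; the sum comes to 17.3 kcal/mol with the median, 1.0 kcal/mol away: within the allowance. This step is one of the 151 steps counted. This step's barrier is better taken from ωB97M-V/def2-TZVP, which on the same geometries gives 25.8 kcal/mol.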